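Reading this as a synthetic chemist, I start with the drawing: `O=c1o[cH:9][cH:6][cH:4][c:2]1F.CC(C)(C)[C:1]#[CH:3]>>CC(C)(C)[C:1]1=[CH:3][C@@H:9]2OC(=O)[C@@:2]1(F)[CH:4]=[CH:6]2`. The ring partner `O=c1o[cH:9][cH:6][cH:4][c:2]1F` carries a fluorine on C2, right beside the ring carbonyl, and C9 sits next to the ring oxygen. The alkyne `[CH:3]#[C:1]C(C)(C)C` has its tert-butyl group on C1 and a plain hydrogen on C3. The second member swaps that group for trimethylsilyl, as in `[CH:3]#[C:1][Si](C)(C)C`, and nothing else changes. Two bonds form, C2-C1 and C9-C3. In the drawn product, C4-C6 rises to a double bond, C1-C3 drops from a triple to a double bond, and C2-C4 and C6-C9 drop to single bonds. The changed group therefore stands directly on C1, an atom that takes on a new bond, and that bond goes to the carbon holding the fluorine.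

What should the swap do? The forecaster reasoned from the structures alone that the bond from silicon to C1 would be the longer one, and that it would hold the three methyl groups away from the fluorine on C2. It expected the tert-butyl methyls to press on that corner and push that barrier up. It thought silicon would also help with charge building up on the alkyne carbons, while a tert-butyl group would give only a small help. It expected the trimethylsilyl alkyne to have the lower barrier, and it also guessed the size of the gap.

Unless something else is named, an energy here is an electronic energy at ωB97M-V/def2-TZVP on geometries from B3LYP-D3(BJ)/def2-SVP in the gas phase, and a barrier is counted from the separated molecules. The blind forecast that the trimethylsilyl member would have the lower barrier holds: the barrier in electronic energy above the separated molecules at ωB97M-V/def2-TZVP//B3LYP-D3(BJ)/def2-SVP in the gas phase for the trimethylsilyl member, 19.3 kcal/mol, is lower than that for the tert-butyl member, 22.1 kcal/mol. Concerning the size of the gap, the blind forecast of 2.0 kcal/mol for the gap by which the trimethylsilyl member would lie below the other, both barriers taken in electronic energy above the separated molecules at ωB97M-V/def2-TZVP//B3LYP-D3(BJ)/def2-SVP in the gas phase, came out 0.8 kcal/mol too small, which counts as a hit. In the calculation, the barrier in electronic energy above the separated molecules at ωB97M-V/def2-TZVP//B3LYP-D3(BJ)/def2-SVP in the gas phase of the trimethylsilyl member lies 2.8 kcal/mol below that of the tert-butyl member.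

Now to the two transition states, where bond orders are Wiberg bond orders in the IAO basis, at B3LYP-D3(BJ)/def2-SVP. I begin with C2-C1, the bond at the carbon that carries the changed group. C2-C1 at the transition state of the trimethylsilyl member, 2.43 Å, is shorter than that bond at the transition state of the tert-butyl member, 2.51 Å. The other forming bond is C9-C3, with C3 next to that carbon. The two members are about the same in the C9-C3 distance, the mean share of their change in bond order that the two forming bonds have made and the synchronicity, all at the transition state. Each structure also lets me set its two forming bonds against each other: at the transition state of the tert-butyl member, C2-C1 is less advanced than C9-C3, and C9-C3 is further along than C2-C1 at the transition state of the trimethylsilyl member. As for the place on the path, the transition state is early in both members.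

Then the far end of the step, the finished bicycle: the reaction energy in electronic energy between the separate, relaxed molecules of the two sides at ωB97M-V/def2-TZVP//B3LYP-D3(BJ)/def2-SVP in the gas phase for the trimethylsilyl member, -36.5 kcal/mol, is higher than that for the tert-butyl member, -40.3 kcal/mol. For a second reading of the two barriers, the barrier in electronic energy above the separated molecules at B3LYP-D3(BJ)/def2-SVP in the gas phase for the tert-butyl member, 16.1 kcal/mol, is higher than that for the trimethylsilyl member, 12.7 kcal/mol.

And how does the C2-C1 distance at the transition state sit beside the barrier?

In this pair the lower barrier in electronic energy above the separated molecules at ωB97M-V/def2-TZVP//B3LYP-D3(BJ)/def2-SVP in the gas phase goes with the shorter C2-C1 distance at the transition state.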